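Notes to self on one fork. All four paths start from the same two molecules, the diene `Br/[CH:8]=[CH:5]/[CH:2]=[CH2:3]` and the dienophile `O=C1OCC[C:7]1=[CH2:9]`. Bromine sits on C8, at one end of the diene, and C3 is the methylene end at the other. C7 and C9 carry the double bond of the dienophile: C7 belongs to a ring of five atoms and stands next to its carbonyl group, and C9 is a methylene end outside that ring. Each path joins the two diene ends to C7 and C9, and at each transition state the reacting atoms form a ring of six atoms. In each product C2-C5 rises to a double bond, while C3-C2, C5-C8 and C7-C9 each drop to a single bond.

The fork has two parts. One is which end meets which. In the meta paths, drawn as `Br/[CH:8]=[CH:5]/[CH:2]=[CH2:3].O=C1OCC[C:7]1=[CH2:9]>>O=C1OCC[C@:7]12[CH2:3][CH:2]=[CH:5][C@H:8](Br)[CH2:9]2`, C3-C7 and C8-C9 form. In the ortho paths, drawn as `Br/[CH:8]=[CH:5]/[CH:2]=[CH2:3].O=C1OCC[C:7]1=[CH2:9]>>O=C1OCC[C@@:7]12[C@H:8](Br)[CH:5]=[CH:2][CH2:3][CH2:9]2`, C3-C9 and C8-C7 form. The other part is a name: endo when the carbonyl group next to C7 points towards the diene's two inner carbons, C2 and C5, exo when it points away from them. That gives four products: endo meta `O=C1OCC[C@]12CC=C[C@H](Br)C2`, exo ortho `O=C1OCC[C@]12CCC=C[C@H]2Br`, exo meta `O=C1OCC[C@]12CC=C[C@@H](Br)C2` and endo ortho `O=C1OCC[C@]12CCC=C[C@@H]2Br`.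

Terms for these notes: by bond order is meant the Wiberg bond order in the IAO basis, by charge the IAO charge, at B3LYP-D3(BJ)/def2-SVP. Open questions: how far has each new bond come at its transition state, how high is each barrier, and can the calculation tell the paths apart?

Start with the new bonds. C3-C7 has covered 28% of the way to its product bond order at the transition state of the endo meta path, and C8-C9 has covered 41% of the way to its product bond order. Turning to exo ortho, C3-C9 has covered 46% of the way to its product bond order at the transition state of the exo ortho path, and C8-C7 has covered 24% of the way to its product bond order. Now exo meta: C3-C7 has covered 29% of the way to its product bond order at the transition state of the exo meta path, and C8-C9 has covered 41% of the way to its product bond order. For endo ortho, C3-C9 has covered 47% of the way to its product bond order at the transition state of the endo ortho path, and C8-C7 has covered 24% of the way to its product bond order.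

How high is each barrier? The setting, unless another is named: electronic energy, ωB97M-V/def2-TZVP//B3LYP-D3(BJ)/def2-SVP, the gas phase, with a barrier measured from the separated molecules. Going through them in turn, the calculation has an 18.4 kcal/mol barrier in electronic energy above the separated molecules at ωB97M-V/def2-TZVP//B3LYP-D3(BJ)/def2-SVP in the gas phase on the endo meta path. Next comes a 17.1 kcal/mol barrier in electronic energy above the separated molecules at ωB97M-V/def2-TZVP//B3LYP-D3(BJ)/def2-SVP in the gas phase on the exo ortho path. Beside it stands a 17.6 kcal/mol barrier in electronic energy above the separated molecules at ωB97M-V/def2-TZVP//B3LYP-D3(BJ)/def2-SVP in the gas phase on the exo meta path. The remaining path shows an 18.1 kcal/mol barrier in electronic energy above the separated molecules at ωB97M-V/def2-TZVP//B3LYP-D3(BJ)/def2-SVP in the gas phase on the endo ortho path.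

Can the two exo paths be told apart? The barrier in electronic energy above the separated molecules at ωB97M-V/def2-TZVP//B3LYP-D3(BJ)/def2-SVP in the gas phase of the exo ortho path and that of the exo meta path lie 0.5 kcal/mol apart, which counts as about the same. For the verdict, the exo ortho path and the exo meta path lie too close to name a winner. Inside the meta pair, the barrier in electronic energy above the separated molecules at ωB97M-V/def2-TZVP//B3LYP-D3(BJ)/def2-SVP in the gas phase on the endo meta path, 18.4 kcal/mol, and that on the exo meta path, 17.6 kcal/mol, are about the same. Inside the ortho pair, the barrier in electronic energy above the separated molecules at ωB97M-V/def2-TZVP//B3LYP-D3(BJ)/def2-SVP in the gas phase on the endo ortho path, 18.1 kcal/mol, and that on the exo ortho path, 17.1 kcal/mol, are about the same. Endo meta and exo ortho differ in both parts of the fork: going from the endo meta path to the exo ortho path lowers the barrier in electronic energy above the separated molecules at ωB97M-V/def2-TZVP//B3LYP-D3(BJ)/def2-SVP in the gas phase by 1.3 kcal/mol, from 18.4 kcal/mol to 17.1 kcal/mol. Over all four paths the calculation has a range of 1.3 kcal/mol between the lowest and the highest value of the barrier in electronic energy above the separated molecules at ωB97M-V/def2-TZVP//B3LYP-D3(BJ)/def2-SVP in the gas phase in the series.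

What sets the transition states apart? C8 carries the bromine in every path, and its charge is one place to look: in rising order of the charge on C8 at the transition state: the endo ortho path, -0.20 e, and the exo ortho path, -0.20 e, about the same; the endo meta path, -0.17 e, and the exo meta path, -0.17 e, about the same. And which new bond has come further in the ortho paths? C3-C9 is further along than C8-C7 at the transition state of the exo ortho path. For the endo partner, at the transition state of the endo ortho path, C8-C7 is less advanced than C3-C9. Where do the transition states stand along their paths? The transition state is early in all four paths.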